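Groups first, read straight off the drawing: `C[Si](C)(C)O[C@@H:2]1[CH:7]=[C:5](C(F)(F)F)[O:1]1>>C[Si](C)(C)O/[CH:2]=[CH:7]/[C:5](C(F)(F)F)=[O:1]`. C2 is the saturated ring carbon; it carries a trimethylsilyloxy group and one hydrogen, and it is a stereocentre as drawn. C5 carries a trifluoromethyl group. C7 lies between C2 and C5 and carries one hydrogen. O1 bears no group: its two bonds are the ring bonds, one to C2 and one to C5. The reactant is a ring of four atoms, three carbons and one oxygen, with one carbon-carbon double bond in it.

One ring bond goes in this step: O1-C2 breaks, and the ring opens to a chain. C5-C7 drops to a single bond. C7-C2 rises to a double bond, and O1-C5 rises to a double bond. In the product C5 is a ketone carbon, with O1 as its carbonyl oxygen. C2 is now an alkene carbon with no stereocentre, and the new double bond is drawn trans, with the trimethylsilyloxy group and the ketone carbon on opposite sides of it.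

A card (the numbers of one class's reactions, counted together) of this reaction's class rests on 54 reactions that we have computed ourselves; each is, as drawn, a four-electron ring opening of a 2H-oxete; all of them start from a 2H-oxete with a group at position 2, the saturated carbon, a 3-methyl or 4-methyl-2H-oxete with a group at position 2, a 2-methyl-2H-oxete with a group at position 3 or 4, or a 2H-oxete with a trifluoromethyl group at position 4 and a group at position 2; of each the card counts the path that forms the new stereogenic double bond in the (E) form. The level is ωB97M-V/def2-TZVP//B3LYP-D3(BJ)/def2-SVP in the gas phase, the energies are electronic, and a barrier counts from the minimum at the reactant end of the path. The barriers on the card centre on a median of 21.2 kcal/mol and, for eight of ten, stay between 15.2 kcal/mol and 27.5 kcal/mol. For a member left out, the estimate by the others' median lies 3.9 kcal/mol from its calculated barrier on the mean; it comes within two kcal/mol for 31% of the members. Made without this reaction, the estimate is 21.3 kcal/mol. For this reaction the calculation gives a barrier of 11.2 kcal/mol. Of the card's barriers eight in ten fill a range, and this one lies under its lower end. The estimate stands 10.1 kcal/mol too high, which is larger than the 3.9 kcal/mol that the card errs by on the mean. At the saddle point, in eight of ten of the card's reactions O1-C2 measures between 1.96 Å and 2.01 Å; the card's estimate is 1.98 Å, the calculated length 2.01 Å.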